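How far does the barrier of `CC(C)=[CH:2][NH:7]C.O=[C:4]=[O:1]>>CC(C)=[CH:2][O:1][C:4](=O)[NH:7]C` depend on how it is calculated, and what do I allow for on a next step of this kind?

Two bonds have to be made, C4-N7 and C2-O1, and one has to be broken, N7-C2, while C4-O1 drops to a single bond. The steps of its class are taken from two public data sets and computed anew: those in which the same pattern of bonds between the same elements forms, breaks and changes in order.

Let us take the two molecules in turn. One of them, `C[NH:7][CH:2]=C(C)C`, is an enamine. Its nitrogen, N7, carries three things: a methyl group, a hydrogen and the vinylic carbon C2. C2 bears one hydrogen and is doubly bonded to a carbon that holds two methyl groups. The other molecule, `O=[C:4]=[O:1]`, is carbon dioxide: a central carbon, C4, with a double bond to each of two oxygens. One of these oxygens is O1. The second oxygen has no label and stays doubly bonded to C4 throughout. C4 and O1 carry no further groups.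

In this step N7 gives up C2 and takes C4, and C2 takes O1 in its place. At the saddle point the reacting atoms C2, N7, C4 and O1 form a ring of four atoms. The product, `C[NH:7][C:4](=O)[O:1][CH:2]=C(C)C`, is a carbamate. What is new in it are the C4-N7 and C2-O1 bonds: C4 now bears N7, O1 and the carbonyl oxygen, and C2 bears O1 where it once bore N7, with its hydrogen and its carbon-carbon double bond in place.

Geometries from B3LYP-D3(BJ)/def2-SVP; on them electronic energies in the gas phase, barriers from the separated molecules. 66.5 kcal/mol at B3LYP/def2-SVP, 62.0 kcal/mol at B3LYP-D3(BJ)/def2-SVP: this step's barrier moves by -4.5 kcal/mol between the two. Its class, 121 steps computed alike, has a median of -5.4 kcal/mol for that change, with eight of ten from -7.3 kcal/mol to -4.1 kcal/mol: this step lies inside that span. For a next step of this class computed alike: add the class's median to the barrier at B3LYP/def2-SVP and allow for 1.9 kcal/mol: in eight of ten or more of these steps the sum lay that near the barrier at B3LYP-D3(BJ)/def2-SVP. For this step too the sum came within the allowance: 61.1 kcal/mol, 0.9 kcal/mol from its barrier at B3LYP-D3(BJ)/def2-SVP; taken as it is, the barrier at B3LYP/def2-SVP misses that at B3LYP-D3(BJ)/def2-SVP by 4.5 kcal/mol; this step is itself among the 121 steps counted.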